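`O=[C:3]([OH:1])[CH:4]=[C:8]=[CH2:7]`

Let us start with the ring of six atoms that the reacting atoms form at the saddle point: O1, H1, C7, C8, C4 and C3. We draw the acid as `O=[C:3]([OH:1])[CH:4]=[C:8]=[CH2:7]`. The acid hydrogen H1 hangs on O1, O1 is bonded to the carboxyl carbon C3, and C3 carries the allene chain through C4, then C8, then the methylene end C7.

Now we walk round and ask what each bond has to do to reach `O=[C:3]=[O:1]` and `[CH:4]#[C:8][CH3:7]`. The O1-H1 bond breaks. The C7-H1 bond forms, and that turns the methylene end into a methyl group. The C3-C4 bond breaks, which sets the carboxyl carbon free with its two oxygens. C3-O1 rises to a double bond. C7-C8 drops to a single bond. The C4-C8 link is drawn double in the acid and triple in the alkyne. All of it is written as `O=[C:3]([OH:1])[CH:4]=[C:8]=[CH2:7]>>O=[C:3]=[O:1].[CH3:7][C:8]#[CH:4]`.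

The saddle point and the minima on both sides of it are optimised at B3LYP-D3(BJ)/def2-SVP in the gas phase, and every other level that we look at is a single point on those geometries. Before any energy goes on the board we fix our convention: unless something else is named, an energy here is an electronic energy at B3LYP-D3(BJ)/def2-SVP in the gas phase, and a barrier is counted from the minimum at the reactant end of the path.

What is open, then? How high is the climb to this saddle point? What does the dispersion term do to it? And what does the answer look like when we hand the same structures to another level?

We take the shifts ahead of the barriers. For the dispersion term, at B3LYP-D3(BJ)/def2-SVP, in electronic energy, the D3(BJ) dispersion term moves the barrier, counted from the minimum at the reactant end of the path, by 0.5 kcal/mol, which counts as about the same. Next comes the level with the other name and the other basis set: in electronic energy in the gas phase, the change from B3LYP-D3(BJ)/def2-SVP to ωB97M-V/def2-TZVP//B3LYP-D3(BJ)/def2-SVP raises the barrier, counted from the minimum at the reactant end of the path, by 3.8 kcal/mol.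

Now the barriers themselves can go on the board, in the same order of levels: on the geometries optimised at B3LYP-D3(BJ)/def2-SVP, the saddle point's and those of the minima on both sides, the barrier in electronic energy above the minimum at the reactant end of the path in the gas phase comes to 38.3 kcal/mol at B3LYP-D3(BJ)/def2-SVP, 38.7 kcal/mol at B3LYP/def2-SVP and 42.0 kcal/mol at ωB97M-V/def2-TZVP.

That leaves the other end of the path, and the question of where the two products lie against the acid. With the geometry's own level we find a reaction energy in electronic energy between the minima at the two ends of the path at B3LYP-D3(BJ)/def2-SVP in the gas phase that comes to -7.6 kcal/mol. Leaving out the dispersion term, we have a reaction energy in electronic energy between the minima at the two ends of the path at B3LYP/def2-SVP//B3LYP-D3(BJ)/def2-SVP in the gas phase that comes to -8.6 kcal/mol. The last line on the board is a reaction energy in electronic energy between the minima at the two ends of the path at ωB97M-V/def2-TZVP//B3LYP-D3(BJ)/def2-SVP in the gas phase that comes to -9.2 kcal/mol.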